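The bonds that have to break in `COC(=O)[C:2]1=[C:4](C)[CH2:7][O:9][C:5](=O)[CH2:3]1>>COC(=O)[C:2]([C:4](C)=[CH2:7])=[CH2:3].O=[C:5]=[O:9]` are two, C3-C5 and C7-O9. Both lie in the ring of the reactant, so cutting them separates that ring into two molecules. The step drawn here, read from left to right, is a retro-hetero-Diels-Alder loss of carbon dioxide from a 3,6-dihydro-2-pyranone to a diene.

What are the molecules on each side? The reactant `COC(=O)[C:2]1=[C:4](C)[CH2:7][O:9][C:5](=O)[CH2:3]1` is a six-membered ring with one oxygen atom in it. Read round the ring, C2 carries the ring's double bond to C4, C4 is joined to C7, C7 to O9, O9 to the carbonyl carbon C5, C5 to C3, and C3 back to C2. The products are the diene `C=C(C)C(=C)C(=O)OC` and carbon dioxide `O=C=O`.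

What do the reacting atoms bear? C2 bears a methyl ester group and C4 bears a methyl group. C3 and C7 are methylene carbons, each with two hydrogens. C5 bears a carbonyl oxygen, and O9 bears nothing beyond its two ring neighbours. C3 therefore stands next to the carbon with the ester group, and C7 next to the carbon with the methyl group. The carbon end of each breaking bond thus has one substituted ring carbon beside it.

Which other bonds change in the same step? In the diene, C3-C2 rises to a double bond, C4-C7 rises to a double bond, and C2-C4 drops to a single bond. In carbon dioxide, O9-C5 rises to a double bond, and C5 ends with two double bonds to oxygen, one to O9 and one to the carbonyl oxygen it already bore.

Where do the six ring atoms go? No new bond joins atoms that were apart in the reactant, and every atom of the reactant appears in one of the two products. The diene's chain runs C3, C2, C4, C7: its two methylene ends are C3 and C7, and its two inner carbons keep the ester group and the methyl group. C5 and O9 leave with the carbonyl oxygen as carbon dioxide.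

A bond's progress is the share made of its change in Wiberg bond order from end to end of the path; the energies, electronic, in the gas phase, at B3LYP-D3(BJ)/def2-SVP, count from the minimum at the reactant end of the path. This step's barrier is 44.8 kcal/mol and its reaction energy +1.8 kcal/mol. At the saddle point C3-C5 measures 1.77 Å (bond order 0.60) and C7-O9 measures 2.20 Å (bond order 0.28).

54%: so far, on the mean, the two breaking bonds have come at the saddle point; over 494 steps of the class, computed alike, the median is 53%, and the middle eight tenths run from 50% to 56%: this step lies inside that span. Cut in two at their median reaction energy, -0.4 kcal/mol, these steps stand so: the half with the lower reaction energies has its saddle points at a median of 53%, the other half at 54%: within a point of each other: in this class the two halves do not part; this step is of the half with the higher reaction energies. Beside two other classes computed alike, from the most downhill on, each with its median reaction energy and the median of how far the bonds have come at its saddle points: an uncatalysed four-centre hydrosilylation of a carbonyl group, 44 steps: -36.5 kcal/mol, 42%; a Chapman rearrangement, 144 steps: -18.8 kcal/mol, 46%; this step's class, 494 steps: -0.4 kcal/mol, 53%.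

Over the steps of this step's class the bond in C3-C5's place is the further along at the saddle point in 0 of every 100, the one in C7-O9's place in 100; in 0 the two are level or no call can be made; in this step C7-O9 is the further along. In this step's class the bonds have come within 3 points of the class's median in eight of ten or more of the steps: so much to allow for on a next step of the class.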